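The azide `COC[N:5]=[N+:8]=[N-:1]` is a chain of three nitrogens. N5 carries the methoxymethyl group, N8 sits in the middle with no substituent, and N1 is the bare end of the chain. The other molecule, `C=CC(=O)[CH:7]=[CH2:4]`, is a ketone with a vinyl group on each side of the carbonyl. Only one of these vinyl groups takes part. Its inner carbon, C7, is bonded to the carbonyl carbon and carries one hydrogen, and its outer carbon, C4, is a methylene end with no substituent. The carbonyl group and the second vinyl group stay as drawn, attached to C7 in the product.

Which bonds can the two molecules make? Each end of the azide must meet one carbon of the double bond, and a ring of five atoms closes through N5, N8, N1, C4 and C7. There are two ways to pair the ends. In the substituted carbon at substituted nitrogen path, drawn as `COC[N:5]=[N+:8]=[N-:1].C=CC(=O)[CH:7]=[CH2:4]>>C=CC(=O)[C@H:7]1[N:5](COC)[N:8]=[N:1][CH2:4]1`, N5-C7 forms and N1-C4 forms, leading to `C=CC(=O)[C@@H]1CN=NN1COC`. The nitrogen with the methoxymethyl group and the carbon with the carbonyl arm become neighbours in this ring. In the substituted carbon at terminal nitrogen path, drawn as `COC[N:5]=[N+:8]=[N-:1].C=CC(=O)[CH:7]=[CH2:4]>>C=CC(=O)[C@@H:7]1[N:1]=[N:8][N:5](COC)[CH2:4]1`, N5-C4 forms and N1-C7 forms, leading to `C=CC(=O)[C@H:7]1[CH2:4][N:5](COC)[N:8]=[N:1]1`. Here C4 stands between those two substituted atoms. On either path two bonds form, C7-C4 drops to a single bond and N5-N8 drops to a single bond.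

Which pairing should the structures favour? The forecaster reasoned that the ketone next to the double bond would pull down the empty orbital of the alkene. It reasoned that the filled orbital of the azide would then do the main work with that empty orbital. It thought that the empty orbital would be largest on C4 and that the filled orbital would be largest on N5. Matching the large lobes should put N5 onto C4 and leave C7 to N1. The forecaster argued that the methoxymethyl group on N5 would sit uneasily beside C7 with its whole carbonyl arm. The forecaster expected that the substituted carbon at terminal nitrogen path would have the lower barrier. It judged that both orbital pairings would be of comparable size and that the preference would be small.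

Unless something else is named, an energy here is an electronic energy at ωB97M-V/def2-TZVP on geometries from B3LYP-D3(BJ)/def2-SVP in the gas phase and a barrier is counted from the separated molecules. On the two barriers, the blind forecast that the substituted carbon at terminal nitrogen path would have the lower barrier holds: the barrier in electronic energy above the separated molecules at ωB97M-V/def2-TZVP//B3LYP-D3(BJ)/def2-SVP in the gas phase on the substituted carbon at substituted nitrogen path, 17.0 kcal/mol, is higher than that on the substituted carbon at terminal nitrogen path, 12.7 kcal/mol. The blind forecast of 1.5 kcal/mol for the gap by which the substituted carbon at terminal nitrogen path would lie below the other, both barriers taken in electronic energy above the separated molecules at ωB97M-V/def2-TZVP//B3LYP-D3(BJ)/def2-SVP in the gas phase, came out 2.8 kcal/mol too small.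

How do the two paths stand side by side? The substituted carbon at terminal nitrogen path is favoured over the substituted carbon at substituted nitrogen path, of the paths computed. In the calculation, the barrier in electronic energy above the separated molecules at ωB97M-V/def2-TZVP//B3LYP-D3(BJ)/def2-SVP in the gas phase of the substituted carbon at terminal nitrogen path lies 4.3 kcal/mol below that of the substituted carbon at substituted nitrogen path.

What do the two transition states share, and where do they part? In each, the reacting atoms form a ring of five, and each is s-cis, with the oxygen of the carbonyl group on C7 on the same side of its bond to C7 as the double bond between C7 and C4. Charges are IAO charges and bond orders are Wiberg bond orders in the IAO basis, at B3LYP-D3(BJ)/def2-SVP. Across the pair, the transition state is early in both paths. N5-C7 has made 31% of its change in bond order at the transition state of the substituted carbon at substituted nitrogen path, and N1-C4 has made 47% of its change in bond order. At the transition state of the substituted carbon at substituted nitrogen path, N1-C4 is further along than N5-C7. Turning to the other path, N5-C4 has made 42% of its change in bond order at the transition state of the substituted carbon at terminal nitrogen path, and N1-C7 has made 28% of its change in bond order.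

What of the charges on the reacting atoms? The charge on N1 at the transition state of the substituted carbon at substituted nitrogen path, -0.16 e, and that at the transition state of the substituted carbon at terminal nitrogen path, -0.14 e, are about the same. The carbons of the double bond carry -0.16 e on C7 at the transition state of the substituted carbon at substituted nitrogen path and -0.24 e on C4. On the other path they carry -0.23 e on C7 at the transition state of the substituted carbon at terminal nitrogen path and -0.20 e on C4.

Do the two ring products part ways in energy? The reaction energy in electronic energy between the separate, relaxed molecules of the two sides at ωB97M-V/def2-TZVP//B3LYP-D3(BJ)/def2-SVP in the gas phase on the substituted carbon at substituted nitrogen path, -31.5 kcal/mol, and that on the substituted carbon at terminal nitrogen path, -31.9 kcal/mol, are about the same.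

The method used for the geometries has its own pair of barriers, and the barrier in electronic energy above the separated molecules at B3LYP-D3(BJ)/def2-SVP in the gas phase on the substituted carbon at substituted nitrogen path, 9.7 kcal/mol, is higher than that on the substituted carbon at terminal nitrogen path, 5.9 kcal/mol.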